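The bonds to be made and broken are read from the labelled reaction: `[CH:9]#[N+:6][CH2-:3].CS(=O)(=O)/[N:7]=[CH:4]/C>>CS(=O)(=O)[N:7]1[CH2:3][N:6]=[CH:9][C@H:4]1C`. The step drawn here, read from left to right, is a 1,3-dipolar cycloaddition of a nitrile ylide to an imine. C9-C4 and C3-N7 form as new bonds, and no bond is drawn as broken outright. The C4-N7 double bond drops to a single bond. The ylide on the left is a chain of three heavy atoms: C9 carries one hydrogen and a triple bond to N6, N6 bears the formal positive charge, and C3 is a methylene end with the formal negative charge. In the imine, N7 carries a methanesulfonyl group, and C4 carries one hydrogen and a methyl group. On the right stands one neutral molecule with a five-membered ring of N7, C3, N6, C9 and C4. Its two nitrogens differ as drawn: N7 is bonded to three atoms, sulfur among them, and N6 has a double bond to C9, where the triple bond of the ylide stood. C3 is now a methylene group between the two nitrogens. C4 is a stereocentre bearing hydrogen, methyl, N7 and C9, and the product is drawn as one configuration of that centre. All energies are electronic energies in the gas phase; a reaction energy is the difference between the separate, relaxed molecules of the two sides; both levels are run on one set of geometries, from B3LYP-D3(BJ)/def2-SVP. For this step the calculation gives a reaction energy of -64.6 kcal/mol at B3LYP-D3(BJ)/def2-SVP and of -58.3 kcal/mol at B3LYP-D3(BJ)/def2-TZVP: a shift of +6.3 kcal/mol. In this class, with 45 steps counted, the median shift is +5.9 kcal/mol and eight of ten fall between +5.2 kcal/mol and +7.0 kcal/mol; among those counted, this step lies inside that span. As to a further step of the class, its reaction energy at B3LYP-D3(BJ)/def2-SVP plus 5.9 kcal/mol stands for the one at B3LYP-D3(BJ)/def2-TZVP; the margin is 1.1 kcal/mol (how far the span above reaches from its median); such a margin covers the move from one level to the other and says nothing of the error left at the second. This step by the rule: -64.6 kcal/mol plus 5.9 kcal/mol comes to -58.7 kcal/mol, against -58.3 kcal/mol at B3LYP-D3(BJ)/def2-TZVP; the difference, 0.4 kcal/mol, is inside the margin. With the geometries unchanged, a better level, ωB97M-V/def2-TZVP, gives this step a reaction energy of -68.4 kcal/mol.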